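In `O=[CH:1][NH:5][CH2:8][OH:4]>>[NH:5]=[CH2:8].O=[CH:1][OH:4]`, the reacting atoms sit in a short open chain: N5 stands between a formyl carbon, C1, and a methylene carbon, C8, and C8 carries the hydroxyl oxygen O4. The class of this step gathers steps that start from one molecule, drawn from two public data sets and recomputed at one level, in each of which, as here, a carbon-oxygen bond forms, a carbon-nitrogen bond breaks, a carbon-oxygen bond breaks and a carbon-nitrogen single bond becomes a double bond. For the class it counts which bonds change and which of them share an atom, nothing else in the molecule; no member has more than 10 non-hydrogen atoms. The reactant `O=[CH:1][NH:5][CH2:8][OH:4]` is a formamide whose nitrogen bears a hydroxymethyl group, a molecule of five non-hydrogen atoms. C1 carries one hydrogen and a doubly bonded oxygen that has no label, besides its single bond to N5. N5 carries one hydrogen and is singly bonded to both carbons. C8 carries two hydrogens, and O4 carries one. Four bonds change in this step. One of them is new: C1-O4 forms, linking the hydroxyl oxygen to the formyl carbon. Two are lost: N5-C1 breaks, separating the formyl carbon from the nitrogen, and C8-O4 breaks, separating the hydroxyl oxygen from the methylene carbon. The remaining bond, C8-N5, rises to a double bond. At the saddle point C1, N5, C8 and O4 form a ring of four atoms. The products are the imine `[CH2:8]=[NH:5]`, in which N5 bears one hydrogen and a double bond to C8, and formic acid `O=[CH:1][OH:4]`, in which C1 bears O4 as its new hydroxyl group. Measured from the minimum at the reactant end of the path, the two barriers share one level, B3LYP-D3(BJ)/def2-SVP, which also gave geometries and harmonic frequencies; the gas counts as ideal, 1 atm, 298.15 K; in this class one molecule passes through the saddle point. To reach a free energy of activation the electronic barrier is corrected for zero-point energy, for thermal enthalpy and, through minus the temperature times its change, for entropy. This step's barrier is 65.0 kcal/mol in electronic energy and 63.3 kcal/mol in free energy: a correction of -1.7 kcal/mol. The class is counted over 134 steps: their median correction is -2.9 kcal/mol, and four in five of them fall between -4.4 kcal/mol and -1.5 kcal/mol; the step told here lies inside that range. For a further step of the class: its electronic barrier less 2.9 kcal/mol, margin 1.5 kcal/mol: enough in at least four of five counted steps. For this step the median correction gives 62.1 kcal/mol, the computed barrier 63.3 kcal/mol: a gap of 1.2 kcal/mol, inside the margin.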